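What happens to the bonds when `CC(=O)c1ccc([C@H:8]2[CH:5]=[CH:1][CH2:4][O:2][S@@:3]2=O)cc1>>CC(=O)c1ccc(/[CH:8]=[CH:5]\[CH:1]=[CH2:4])cc1.O=[S:3]=[O:2]` is read from left to right?

Two bonds have to break, C8-S3 and C4-O2. C8-C5 rises to a double bond, C1-C4 rises to a double bond, O2-S3 rises to a double bond, and C5-C1 drops to a single bond. The step drawn here, read from left to right, is a retro-hetero-Diels-Alder loss of sulfur dioxide from a sultine to a diene.

Start with the left side, which is one molecule. It holds a six-membered ring made up of S3, O2, C4, C1, C5 and C8. S3 sits between C8 and O2 and also carries a second oxygen, outside the ring, by a double bond. C4 is a methylene carbon joined to O2 and C1. C1 and C5 each carry one hydrogen and share the one carbon-carbon double bond of that ring. C8 carries one hydrogen and a benzene ring, and an acetyl group stands para to C8 on that benzene ring. C8 and S3 are both stereocentres as drawn.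

The right side has two molecules. One is sulfur dioxide, in which S3 is doubly bonded to O2 and to the second oxygen. The other is an open-chain diene, with C8, C5, C1 and C4 in a row. The benzene ring with its acetyl group stands on C8, and C4 is a methylene end carrying two hydrogens. The C8-C5 double bond is drawn with the benzene ring and C1 on the same side. The right side has no stereocentre.

The comparison is of electronic energies in the gas phase; each reaction energy is taken between the separate, relaxed molecules of the two sides; the geometries come from B3LYP-D3(BJ)/def2-SVP and stay the same at both levels. The reaction energy of this step is 14.0 kcal/mol at B3LYP-D3(BJ)/def2-SVP, 8.4 kcal/mol at ωB97M-V/def2-TZVP: the reaction energy shifts by -5.6 kcal/mol. Over 326 counted steps of this class, the same change of level shifts the reaction energy by -5.8 kcal/mol in the median, by -6.9 kcal/mol to -4.1 kcal/mol in eight of ten; this step, one of those counted, lies inside that span. Given a further step of the class, the estimate of the reaction energy at ωB97M-V/def2-TZVP is the value at B3LYP-D3(BJ)/def2-SVP less 5.8 kcal/mol, usually to within 1.7 kcal/mol, that span's farthest reach from its median; it is the shift's spread that the margin measures: how near either level comes to the true value is another matter. Worked on this step, 14.0 kcal/mol less 5.8 kcal/mol makes 8.2 kcal/mol, where ωB97M-V/def2-TZVP gives 8.4 kcal/mol, a gap of 0.2 kcal/mol, inside the margin.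

How often such an estimate holds was counted on some computed cases of the class; for further cases it may hold less often.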